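What has to change in `CO[C:8](=[CH2:6])[O:7][CH2:2][C:9](C1OCCO1)=[CH2:3]` for it to become `CO[C:8]([CH2:6][CH2:3][C:9](C1OCCO1)=[CH2:2])=[O:7]`? C6-C3 forms and O7-C2 breaks. Around them, C8-O7 rises to a double bond and C2-C9 rises to a double bond, while C6-C8 drops to a single bond and C9-C3 drops to a single bond. The reacting atoms form a ring of six atoms at the transition state, in a boat shape. The dioxolane ring on C9 and the methoxy group on C8 keep all their bonds.

How high is the saddle point, and what exactly does that question ask? A convention comes before any answer: what follows is electronic energy at ωB97M-V/def2-TZVP on geometries from B3LYP-D3(BJ)/def2-SVP in the gas phase wherever nothing else is named, with each barrier counted from the reactant at its lowest located minimum. On that footing the calculation finds a barrier of 27.9 kcal/mol in electronic energy above the reactant at its lowest located minimum at ωB97M-V/def2-TZVP//B3LYP-D3(BJ)/def2-SVP in the gas phase.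

What do the vibrations at rest do to this value? With them counted, going from electronic energy to electronic energy with zero-point energy at B3LYP-D3(BJ)/def2-SVP in the gas phase lowers the barrier, counted from the reactant at its lowest located minimum, by 1.4 kcal/mol. And the thermal terms? The next kind of energy yields a barrier of 26.3 kcal/mol in enthalpy above the reactant at its lowest located minimum at ωB97M-V/def2-TZVP//B3LYP-D3(BJ)/def2-SVP in the gas phase. What is left once the entropy term enters? For this step, going from electronic energy to free energy (harmonic, 1 atm) at B3LYP-D3(BJ)/def2-SVP in the gas phase moves the barrier, counted from the reactant at its lowest located minimum, by 0.0 kcal/mol, which counts as about the same.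

Does the handling of the soft vibrations matter? Treated the other way, they leave a barrier of 27.1 kcal/mol in free energy (low modes after Grimme, 1 atm) above the reactant at its lowest located minimum at ωB97M-V/def2-TZVP//B3LYP-D3(BJ)/def2-SVP in the gas phase.

From which point is all of this counted? The path that leaves the saddle point backwards ends in a minimum of its own, and from there the computed climb is a barrier of 25.6 kcal/mol in electronic energy above the minimum at the reactant end of the path at ωB97M-V/def2-TZVP//B3LYP-D3(BJ)/def2-SVP in the gas phase.

One convention remains. The standard state of a free energy for dissolved species is a fixed reference concentration of every species, in place of the reference pressure used for a gas. What does that change do to a step in which a single molecule rearranges? Quoted for that state, the step has a barrier of 27.9 kcal/mol in free energy (harmonic, 1 M) above the reactant at its lowest located minimum at ωB97M-V/def2-TZVP//B3LYP-D3(BJ)/def2-SVP in the gas phase.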